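What the forecaster could see was the pair of drawn structures, the list of bonds that change, and the setting of the calculation; what it could not see was any length, bond order, charge or energy. The reactant is `N/[C:9]([O:3][CH3:8])=[CH:5]\O`, and the product is `N[C:9](=[O:3])[C@H:5](O)[CH3:8]`. Read side by side, the two drawings differ in the place of one methyl group. In the reactant the methyl carbon C8 is bonded to the oxygen O3, which in turn is bonded to C9, and C9 is joined to C5 by a double bond. In the product C8 is bonded to C5, which has become a stereocentre bearing the hydroxyl group, and O3 is the oxygen of a carbonyl group at C9. So C8-O3 breaks and C8-C5 forms. C5-C9 drops to a single bond, and C9-O3 rises to a double bond. The reacting atoms C8, O3, C9 and C5 form a ring of four atoms at the transition state. The amino group remains on C9 in both drawings, and no second molecule takes part.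

From this the forecaster reasoned that the methyl carbon would have to bridge O3 and C5 at the transition state. It reasoned that a methyl carbon could not overlap well with both termini of the three-atom unit, so that a shift of this kind should be hard. The forecaster thought that the amino and hydroxyl groups would make C5 a reasonable acceptor for a cation-like methyl group. It reasoned further that the amino group would stabilise the developing carbonyl group, so that the barrier should come out somewhat below that of an enol ether without such groups. The guessed barrier was a balance of that difficulty against that help. On the geometry, the forecaster expected the bridging carbon to stand at a roughly equal distance from both partners. The forming bond to C5 was expected to be somewhat the longer of the two, because the forecaster judged carbon-carbon bonds to be intrinsically longer and the shift to be strongly exothermic. The forecaster concluded that both partial bonds would be stretched to a similar degree, so that the transition state should be central.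

The data set of Grambow, Pattanaik and Green reports no path followed down from this saddle point; it checked that the motion of the imaginary mode fits the bonds that change. The saddle point and the energies at ωB97X-D3/def2-TZVP are the set's: electronic energies in the gas phase, each side as the set optimised it. Ours, at B3LYP-D3(BJ)/def2-SVP on the set's geometries, are the bond orders (Wiberg, IAO basis), the IAO charges and any energy named at that level. The direction told here is the opposite of the one that the set lists, and the barrier at the set's level is counted from the set's own energies of the saddle point and of the side told here as the reactant.

The geometry of the methyl bridge comes first. For the breaking bond the optimised structures have C8-O3 measuring 1.41 Å in the reactant and C8-O3 measuring 1.98 Å at the transition state. On this distance, the forecast of 1.95 Å for C8-O3 was 0.03 Å too short, which counts as a hit. The forming bond can be set against its value in the finished amide: the calculation finds C8-C5 measuring 2.38 Å and C8-C5 measuring 1.52 Å in the product. For the contact between the two carbon atoms the outcome is this: the blind forecast of 2.15 Å for C8-C5 at the transition state was 0.23 Å too short.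

The bond orders describe the same saddle point in another measure. The bridging carbon has a bond order of 0.41 for C8-O3 and a bond order of 0.40 for C8-C5. The three-atom unit beneath it shows a bond order of 1.19 for C5-C9 and a bond order of 1.38 for C9-O3. Expressed as shares of the change between reactant and product, C8-O3 has made 58% of its change in bond order, and C8-C5 has made 40% of its change in bond order. On average the two forming and breaking bonds stand at 49% of their change in bond order. As to where the saddle point lies between the two sides, the blind forecast that the transition state would be central holds: the transition state is central.

The charges may be read in pairs, each atom in the reactant beside the same atom at the saddle point. The migrating carbon appears as C8 with a charge of -0.18 e in the reactant and C8 with a charge of -0.27 e at the transition state. The oxygen terminus appears as O3 with a charge of -0.35 e in the reactant and O3 with a charge of -0.45 e at the transition state. The carbon terminus appears as C5 with a charge of -0.02 e in the reactant and C5 with a charge of -0.19 e at the transition state. The stationary point carries a single imaginary frequency of 787i cm-1.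

The energies remain. Between the two minima the calculation gives a -39.4 kcal/mol reaction energy. The back reaction faces a 106.8 kcal/mol reverse barrier above the product. In the direction told here the methyl shift has a 67.4 kcal/mol barrier above the reactant. The blind forecast of 55.0 kcal/mol for the barrier was 12.4 kcal/mol too low.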